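Look at the two reactants as drawn, `C=[C:5](C)[O:6][NH:3][NH2:4]` and `C=[C:5](C)[O:6][N:3]([NH2:4])O`. In both, the vinyl carbon C5 carries a methyl group and a methylene end, and it is tied through O6 to N3, which in turn bears the amino nitrogen N4. What has to happen? C5-N4 forms, C5-O6 breaks and N3-N4 breaks, and the reacting atoms form a ring of four atoms at the transition state. You get `C=[C:5](C)[NH2:4]` both times, beside `[NH:3]=[O:6]` in one case and `[O:6]=[N:3]O` in the other. Where is the one change? It sits on N3, an atom that gives up its bond to N4: a hydrogen in one member, a hydroxy group in the other.

What would you say with the structures alone in front of you? The forecaster reasoned that a further oxygen with lone pairs on N3 would loosen N3-N4 already in the reactant. It reasoned that the hydroxy group would stabilise the departing nitrogen-oxygen fragment, and that the transition state would inherit a part of that stabilisation. The forecaster thought that the hydroxy group would also turn N3 into a good leaving group for the migrating N4. A weakened nucleophilicity of N4 was expected to count for little against this. The forecaster therefore expected the hydroxy member to have the lower barrier by a moderate margin.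

A word on conventions: the level is ωB97M-V/def2-TZVP//B3LYP-D3(BJ)/def2-SVP in the gas phase and the energies are given in electronic energy, unless something else is named; a barrier is counted from the minimum at the reactant end of the path. On the direction, the blind forecast that the hydroxy member would have the lower barrier holds: the barrier in electronic energy above the minimum at the reactant end of the path at ωB97M-V/def2-TZVP//B3LYP-D3(BJ)/def2-SVP in the gas phase for the hydroxy member, 53.2 kcal/mol, is lower than that for the hydrogen member, 62.0 kcal/mol. As for the size of the effect, the barrier in electronic energy above the minimum at the reactant end of the path at ωB97M-V/def2-TZVP//B3LYP-D3(BJ)/def2-SVP in the gas phase of the hydroxy member lies 8.8 kcal/mol below that of the hydrogen member. The blind forecast of 4.0 kcal/mol for the gap by which the hydroxy member would lie below the other, both barriers taken in electronic energy above the minimum at the reactant end of the path at ωB97M-V/def2-TZVP//B3LYP-D3(BJ)/def2-SVP in the gas phase, came out 4.8 kcal/mol too small.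

Now go into each transition state, bond by bond, and note that the bond orders are of Wiberg's kind, in the IAO basis, at B3LYP-D3(BJ)/def2-SVP. The changed group stands on N3. You ask about N3-N4, then: at the transition state of the hydrogen member, N3-N4 is less advanced than C5-N4, and at the transition state of the hydroxy member, N3-N4 is less advanced than C5-N4. Set the members side by side and you find that the two members are about the same in the C5-O6 distance, the N3-N4 distance, the share of its change in bond order that C5-O6 has made and the share of its change in bond order that N3-N4 has made, all at the transition state. That leaves the new bond at C5. In the optimised structures, C5-N4 at the transition state of the hydrogen member, 1.77 Å, is shorter than that bond at the transition state of the hydroxy member, 1.84 Å. By bond order, the share of its change in bond order that C5-N4 has made at the transition state of the hydroxy member, 45%, is smaller than that at the transition state of the hydrogen member, 52%. Where does each step end? The computed end points say that the reaction energy in electronic energy between the minima at the two ends of the path at ωB97M-V/def2-TZVP//B3LYP-D3(BJ)/def2-SVP in the gas phase for the hydroxy member, -32.1 kcal/mol, is lower than that for the hydrogen member, 3.3 kcal/mol. How does the C5-N4 distance at the transition state go with the barrier in this pair? In this pair the lower barrier in electronic energy above the minimum at the reactant end of the path at ωB97M-V/def2-TZVP//B3LYP-D3(BJ)/def2-SVP in the gas phase goes with the longer C5-N4 distance at the transition state.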